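`COC(=O)[C:3]1=[C:8](c2ccc(Cl)cc2)[CH2:6][C:5](=O)[O:9][CH2:2]1`

Look at the ring before anything else, and start with what hangs on it. C3 carries the methyl ester group, and its neighbour C8 carries a para-chlorophenyl group; these two carbons share the one carbon-carbon double bond of the ring. Beside C8 stands C6, a methylene group, and C6 is bonded to C5, the carbonyl carbon of a lactone. Beside C3 stands C2, a second methylene group, and C2 is bonded to O9, the ring oxygen, which is bonded in turn to C5.

The reaction as drawn is `COC(=O)[C:3]1=[C:8](c2ccc(Cl)cc2)[CH2:6][C:5](=O)[O:9][CH2:2]1>>COC(=O)[C:3]([C:8](c1ccc(Cl)cc1)=[CH2:6])=[CH2:2].O=[C:5]=[O:9]`.

How many atoms does the ring hold? Six: C3, C8, C6, C5, O9 and C2. What leaves? On the right of the arrow stands carbon dioxide, and it holds C5, O9 and the carbonyl oxygen on C5. You can see what happens to C5: it starts with three neighbours, C6, O9 and the carbonyl oxygen, and ends with two, both of them oxygens. The other product is an open chain of four carbons, C2, C3, C8 and C6, with the ester group still on C3 and the para-chlorophenyl group still on C8. That chain is a diene, and C2 and C6 are its two methylene ends, each with its two hydrogens intact.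

Which bonds have to go? C6-C5 breaks and C2-O9 breaks. These are the two links that hold the carbon dioxide unit in the ring. What of the rest? C6-C8 rises to a double bond. C3-C2 rises to a double bond as well. O9-C5 rises to a double bond, and that gives carbon dioxide its second carbon-oxygen double bond. C8-C3 drops to a single bond, so the double bond of the ring ends up as the middle link of the diene.

Now walk around the ring and count. It has six bonds, and each of the six changes: two break, three rise to double bonds, one drops to a single bond. One ring goes in and two molecules come out, all in the same step. How high is the barrier for this fragmentation?

Each number in a solvent rests on single points at the gas-phase geometries, in electronic energy at B3LYP-D3(BJ)/def2-SVP, and is set against the gas phase; the barrier is counted from the minimum at the reactant end of the path; up to 0.5 kcal/mol counts as about the same. For this step the calculation finds a barrier of 38.7 kcal/mol in the gas phase. For acetonitrile, the conductor-like model lowers the barrier by 1.2 kcal/mol; SMD lowers it by 0.4 kcal/mol: the second counts as about the same as in the gas phase. For toluene, the conductor-like model lowers the barrier by 0.6 kcal/mol; SMD raises it by 0.1 kcal/mol: the second counts as about the same as in the gas phase. Acetonitrile leaves the barrier 0.6 kcal/mol below where toluene leaves it, both in the conductor-like model. By charge is meant the IAO charge. The labelled atoms are the ring atoms as drawn, C3, C8, C6, C5, O9 and C2; at them C6-C5 and C2-O9 break, C6-C8, C3-C2 and O9-C5 rise to double bonds, and C8-C3 drops to a single bond. The labelled atoms bear 0.23 e more charge, whatever its sign, at the transition state than at the reactant end of the path. In every 100 of the 2,962 steps computed alike whose labelled atoms bear over 0.10 e more charge, signs aside, at the transition state, acetonitrile in the conductor-like model lowers the barrier in 71, raises it in 9 and leaves it about the same in 20: this step belongs to the 71 with the lower barrier; in SMD acetonitrile leaves this step's barrier about the same.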